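What the forecaster had in front of it was the reaction `CC(=O)N(C)[C:2]1=[C:8](C)[CH2:7][S@@:1](=O)[O:4][CH2:3]1>>CC(=O)N(C)[C:2]([C:8](C)=[CH2:7])=[CH2:3].O=[S:1]=[O:4]`, along with the bonds that change, the level and the medium; what it lacked was every number of the calculation. The reactant is a six-membered ring running through C2, C8, C7, S1, O4 and C3, with a double bond between C2 and C8. C2 carries an amide nitrogen, which bears a methyl group and an acetyl group. C8 carries a methyl group, and S1 carries a second oxygen outside the ring. As drawn, from left to right, this step is a retro-hetero-Diels-Alder loss of sulfur dioxide from a sultine to a diene. In the drawing, C7-S1 and C3-O4 break, and the two end carbons of the diene come free as methylene ends. C7-C8 and C2-C3 each rise to a double bond, while C8-C2 drops to a single bond. O4-S1 rises to a double bond in the departing sulfur dioxide.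

The forecaster pictured one continuous motion in which C3-O4 and C7-S1 would stretch as the ring opened. It reasoned that the amide nitrogen on C2 would stabilise positive character developing at the carbon end as the oxygen left, but this is probably mistaken: the nitrogen sits on the middle carbon of the allyl unit, where it cannot share a charge on C3 by resonance. The methyl group on C8 was thought to add further electron release. In the forecaster's view, both effects should lower the barrier relative to an unsubstituted sultine. The forecaster assumed that the need to stretch both bonds at once would work against that help. The forecaster judged the barrier by weighing the presumed donor assistance against that demand. For the lengths, it reasoned that the small size of oxygen and a shorter starting bond would keep C3-O4 the shorter of the two stretched bonds. C7-S1 should be the longer and more loosely held of the pair. The forecaster reasoned that a like relative stretch of both bonds would put the transition state midway between the cyclic reactant and the separated products. That would make it central.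

The energy of the step is the next question. The level is PBE0-D3(BJ)/def2-TZVP//B3LYP-D3(BJ)/def2-SVP in the gas phase, the energies are given in free energy (low modes after Grimme, 1 atm) and a barrier is counted from the reactant at its lowest located minimum, unless something else is named. This step's numbers are for its exo transition state, which lies above the endo one. The climb from the ring comes out as a 24.7 kcal/mol barrier at PBE0-D3(BJ)/def2-TZVP//B3LYP-D3(BJ)/def2-SVP in the gas phase, in free energy (low modes after Grimme, 1 atm), above the reactant at its lowest located minimum. The blind forecast of 26.0 kcal/mol for the barrier in free energy (low modes after Grimme, 1 atm) above the reactant at its lowest located minimum at PBE0-D3(BJ)/def2-TZVP//B3LYP-D3(BJ)/def2-SVP in the gas phase came out 1.3 kcal/mol too high, which counts as a hit. The step as a whole comes with a -1.0 kcal/mol reaction energy at PBE0-D3(BJ)/def2-TZVP//B3LYP-D3(BJ)/def2-SVP in the gas phase, in free energy (low modes after Grimme, 1 atm), between the separate, relaxed molecules of the two sides.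

The geometry comes next, beginning at the sulfur end of the ring. The optimised structures run from a C7-S1 distance of 1.90 Å at the reactant end of the path to a C7-S1 distance of 2.28 Å at the transition state. The forecast of 2.50 Å for C7-S1 came out 0.22 Å too long. At the oxygen end, the structures run from a C3-O4 distance of 1.44 Å at the reactant end of the path to a C3-O4 distance of 1.96 Å at the transition state. The forecast of 2.05 Å for C3-O4 came out 0.09 Å too long, which counts as a hit.

Bond orders and charges then describe the electrons in the same structures, and the charges are IAO charges and the bond orders are of Wiberg's kind, in the IAO basis, at B3LYP-D3(BJ)/def2-SVP. The bond order of C7-S1 at the transition state, 0.44, and that of C3-O4, 0.41, are about the same. Among the carbons of the coming diene, the calculation has C7-C8 with a bond order of 1.36 at the transition state, C2-C3 with a bond order of 1.38 and C8-C2 with a bond order of 1.36. In the departing unit it has O4-S1 with a bond order of 1.09. That same unit carries a charge of -0.56 e on O4 at the reactant end of the path, and then a charge of -0.68 e on O4 at the transition state. Its sulfur carries a charge of 1.23 e on S1 at the reactant end of the path, and then a charge of 1.24 e on S1 at the transition state.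

The remaining question is the look of the transition state. Along the path the bonds change in one stage, and along the path C3-O4 and C7-S1 change together. The two breaking bonds give a synchronicity of 0.96 at the transition state. C7-S1 has made 51% of its change in bond order at the transition state, and C3-O4 has made 56% of its change in bond order. On average the two breaking bonds stand at 53% of their change in bond order. The blind forecast that the transition state would be central holds: the saddle point is central. This step's reaction energy is better taken from ωB97M-V/def2-TZVP, which on the same geometries gives -5.8 kcal/mol in free energy.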